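Let us read the two molecules as they are drawn, `[H]/N=[C:8](/C)[NH2:2]` and `O=[CH:9][NH2:7]`. You see that C8 carries a methyl group, an imine nitrogen and the amino nitrogen N2. In the partner, C9 carries the carbonyl oxygen, the hydrogen H9 and the nitrogen N7, and N7 in turn holds H7. Now look at the other side: `[H]/N=[CH:8]/C`, `O=[C:9]=[NH:7]` and `[NH3:2]`.

What has to happen to get there? C8-H9 forms and N2-H7 forms. C9-H9 breaks, N7-H7 breaks and C8-N2 breaks. That is two new bonds and three broken ones, with both hydrogens handed from one molecule to the other. The amino group leaves C8 with H7 as ammonia. N7-C9 rises to a double bond.

How are these atoms arranged at the saddle point? The reacting atoms form a ring of six there: C8, N2, H7, N7, C9 and H9. The saddle point and the minima on both sides were optimised at B3LYP-D3(BJ)/def2-SVP, and each other level is a single point on those structures.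

Here are your questions. By how much does the barrier differ once the dispersion term is left away? By how much does it differ at the third level of the set? And how high is the barrier at each of the three?

One convention comes ahead of any energy: barriers are counted from the separated molecules; unless something else is named they are given in electronic energy, in the gas phase, at B3LYP-D3(BJ)/def2-SVP.

Take the shifts in turn, beginning with the level that keeps the basis set. As the single points have it, in electronic energy in the gas phase, the change from B3LYP-D3(BJ)/def2-SVP to B3LYP/def2-SVP//B3LYP-D3(BJ)/def2-SVP raises the barrier, counted from the separated molecules, by 4.9 kcal/mol. Now the level with another name in both parts. Here, in electronic energy in the gas phase, the change from B3LYP-D3(BJ)/def2-SVP to M06-2X/def2-TZVP//B3LYP-D3(BJ)/def2-SVP raises the barrier, counted from the separated molecules, by 11.1 kcal/mol.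

And what of the barriers themselves, in that order of levels? The calculation finds that, keeping the structures of the saddle point and of the minima on both sides as B3LYP-D3(BJ)/def2-SVP gave them, the barrier in electronic energy above the separated molecules in the gas phase is 61.4 kcal/mol at B3LYP-D3(BJ)/def2-SVP, 66.2 kcal/mol at B3LYP/def2-SVP and 72.5 kcal/mol at M06-2X/def2-TZVP.

What about the two sides of the equation? For the geometry's own level the computed value is a reaction energy of 23.7 kcal/mol in electronic energy between the separate, relaxed molecules of the two sides at B3LYP-D3(BJ)/def2-SVP in the gas phase. Next to it stands a reaction energy of 21.1 kcal/mol in electronic energy between the separate, relaxed molecules of the two sides at B3LYP/def2-SVP//B3LYP-D3(BJ)/def2-SVP in the gas phase. The third single point yields a reaction energy of 19.6 kcal/mol in electronic energy between the separate, relaxed molecules of the two sides at M06-2X/def2-TZVP//B3LYP-D3(BJ)/def2-SVP in the gas phase.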